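I look at the drawing: `COc1ccccc1[C@@H](C)[CH:5]=[O+:4][BH3-:6]>>COc1ccccc1[C@@H](C)[CH2:5][O:4][BH2:6]`. C5 carries one hydrogen. Next to it stands a carbon bearing a methyl group and a benzene ring with an ortho methoxy group. On the left, O4 is double-bonded to C5 and carries a formal plus charge. B6 sits on O4 with a formal minus charge and three hydrogens, H6 among them. On the right, the former H6 sits on C5, and O4 is single-bonded to C5 and to B6. The H6-C5 bond forms. The B6-H6 bond breaks. C5-O4 drops to a single bond.

The step drawn here, read from left to right, is a hydride shift from boron to carbon in the Lewis adduct of a borane and a carbonyl compound.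

The forecaster reasoned that the hydride would be easy to deliver because C5 was already electrophilic. It expected the existing oxygen-boron contact to keep the atoms in place. The forecaster concluded that the barrier should be easy to cross. The forecaster reasoned that the step would trade a weak dative oxygen-boron contact and the B6-H6 bond for the H6-C5 bond and a strong covalent boron-oxygen link. It expected a strongly exothermic step.

Now I need a number. Energies are given in electronic energy at ωB97M-V/def2-TZVP//B3LYP-D3(BJ)/def2-SVP in the gas phase, unless something else is named, and a barrier is counted from the reactant at its lowest located minimum. The calculation gives a 16.4 kcal/mol barrier in electronic energy above the reactant at its lowest located minimum at ωB97M-V/def2-TZVP//B3LYP-D3(BJ)/def2-SVP in the gas phase. The blind forecast of 9.0 kcal/mol for the barrier in electronic energy above the reactant at its lowest located minimum at ωB97M-V/def2-TZVP//B3LYP-D3(BJ)/def2-SVP in the gas phase came out 7.4 kcal/mol too low.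

I change the kind of energy now. Zero-point energy is the next term, and with it I have a 15.5 kcal/mol barrier in electronic energy with zero-point energy above the reactant at its lowest located minimum at ωB97M-V/def2-TZVP//B3LYP-D3(BJ)/def2-SVP in the gas phase. Enthalpy comes next, with a 15.3 kcal/mol barrier in enthalpy above the reactant at its lowest located minimum at ωB97M-V/def2-TZVP//B3LYP-D3(BJ)/def2-SVP in the gas phase. The free energy of activation is the free-energy gap between the saddle point and the reactant, the quantity that enters a rate expression. Here I get a 14.9 kcal/mol barrier in free energy (harmonic, 1 atm) above the reactant at its lowest located minimum at ωB97M-V/def2-TZVP//B3LYP-D3(BJ)/def2-SVP in the gas phase. Treating the low modes, I reach a 15.4 kcal/mol barrier in free energy (low modes after Grimme, 1 atm) above the reactant at its lowest located minimum at ωB97M-V/def2-TZVP//B3LYP-D3(BJ)/def2-SVP in the gas phase. The standard state comes last. The harmonic route now gives a 14.9 kcal/mol barrier in free energy (harmonic, 1 M) above the reactant at its lowest located minimum at ωB97M-V/def2-TZVP//B3LYP-D3(BJ)/def2-SVP in the gas phase. Treating the low modes again, I arrive at a 15.4 kcal/mol barrier in free energy (low modes after Grimme, 1 M) above the reactant at its lowest located minimum at ωB97M-V/def2-TZVP//B3LYP-D3(BJ)/def2-SVP in the gas phase.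

Now I change the method. Keeping the structures of the saddle point and of the minima on both sides as B3LYP-D3(BJ)/def2-SVP gave them, the barrier in electronic energy above the reactant at its lowest located minimum in the gas phase is 18.1 kcal/mol at B3LYP-D3(BJ)/def2-SVP, 16.5 kcal/mol at B3LYP-D3(BJ)/def2-TZVP, 16.9 kcal/mol at M06-2X/6-31G(d), 17.7 kcal/mol at ωB97X-D/def2-SVP and 16.4 kcal/mol at ωB97M-V/def2-TZVP. I take the changes one at a time. Going from B3LYP-D3(BJ)/def2-SVP to B3LYP-D3(BJ)/def2-TZVP//B3LYP-D3(BJ)/def2-SVP, in electronic energy in the gas phase, lowers the barrier, counted from the reactant at its lowest located minimum, by 1.6 kcal/mol. Then, going from B3LYP-D3(BJ)/def2-SVP to M06-2X/6-31G(d)//B3LYP-D3(BJ)/def2-SVP, in electronic energy in the gas phase, lowers the barrier, counted from the reactant at its lowest located minimum, by 1.2 kcal/mol. And going from B3LYP-D3(BJ)/def2-SVP to ωB97X-D/def2-SVP//B3LYP-D3(BJ)/def2-SVP, in electronic energy in the gas phase, moves the barrier, counted from the reactant at its lowest located minimum, by 0.4 kcal/mol, which counts as about the same.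

I turn to the continuum media. Going from the gas phase to a conductor-like polarizable continuum model of acetonitrile at B3LYP-D3(BJ)/def2-SVP, in electronic energy, raises the barrier, counted from the reactant at its lowest located minimum, by 3.0 kcal/mol. Then, going from the gas phase to the SMD (solvation model based on density) continuum model of acetonitrile at B3LYP-D3(BJ)/def2-SVP, in electronic energy, raises the barrier, counted from the reactant at its lowest located minimum, by 3.6 kcal/mol. One medium remains. Going from the gas phase to a conductor-like polarizable continuum model of toluene at B3LYP-D3(BJ)/def2-SVP, in electronic energy, raises the barrier, counted from the reactant at its lowest located minimum, by 1.7 kcal/mol. Then, going from the gas phase to the SMD (solvation model based on density) continuum model of toluene at B3LYP-D3(BJ)/def2-SVP, in electronic energy, raises the barrier, counted from the reactant at its lowest located minimum, by 1.6 kcal/mol.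

Where does the step lead? The path shows a reaction energy in electronic energy between the minima at the two ends of the path at B3LYP-D3(BJ)/def2-SVP in the gas phase that comes to -35.8 kcal/mol. It also shows a reaction energy in electronic energy between the minima at the two ends of the path at ωB97M-V/def2-TZVP//B3LYP-D3(BJ)/def2-SVP in the gas phase that comes to -36.1 kcal/mol. The molecules give a reaction energy in electronic energy between the separate, relaxed molecules of the two sides at ωB97M-V/def2-TZVP//B3LYP-D3(BJ)/def2-SVP in the gas phase that comes to -35.9 kcal/mol. The blind forecast of -40.0 kcal/mol for the reaction energy in electronic energy between the separate, relaxed molecules of the two sides at ωB97M-V/def2-TZVP//B3LYP-D3(BJ)/def2-SVP in the gas phase came out 4.1 kcal/mol too low.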